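Note to self, one reaction, drawn with its labels: `c1(nc(NCc2sc(Br)nc2)n[c:6]([Cl:7])n1)NC(C)C.c1c(F)cc[c:8](c1)[O-:4]>>s1c(Br)ncc1CNc1n[c:6](nc(NC(C)C)n1)[O:4][c:8]1ccc(cc1)F.[Cl-:7]`.

On seeing the structures the forecaster thought that the two ring nitrogens beside C6 would make that carbon strongly electrophilic, and that they would carry negative charge as the oxygen added. It reasoned that the two amino substituents would donate into the ring and blunt this activation considerably. The forecaster judged the 4-fluorophenoxide a fairly weak nucleophile, and it thought the para fluorine would change that only slightly. It also expected the anionic oxygen to cling to an amino hydrogen before reaction, and it reasoned that this contact would have to be weakened at the transition state. The forecaster thought that amino donation and the loss of that contact would both push the barrier up. It expected the carbon-oxygen bond at the transition state to be well advanced but long next to the bond in the product. The forecaster reasoned that chloride would be a good leaving group. It pictured the carbon pyramidalising at the saddle point, and it expected the carbon-chlorine bond to be stretched as the chlorine began to leave.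

What happens here is an attack by an anion at an aromatic carbon that carries a halogen.

The ring of the substrate has six atoms, three of them nitrogen. The negative charge of the 4-fluorophenoxide is drawn on O4. As drawn, C6-O4 forms and C6-Cl7 breaks, and Cl7 leaves as chloride. In the product O4 is bonded to both C6 and C8.

Now the energy question: how high is this step?

Energies and geometries were taken from OrbMol v2 (a neural network potential). For the energies, barriers count from the complex of both partners, in gas-phase electronic energy, unless noted. The step comes out with a barrier of 13.7 kcal/mol. The blind guess of 17.0 kcal/mol for the barrier ended up 3.3 kcal/mol too high. Over the whole step there is a reaction energy of -24.4 kcal/mol, between the path's two minima, with the products still together as one complex. The path started from a single starting conformer.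

For the bonds, the charges and the Wiberg bond orders stem from GFN2-xTB. The product carries a C6-O4 length of 1.35 Å at the end of the path, and the saddle point carries C6-O4 at 1.86 Å in the transition structure. The forecast of 1.85 Å for C6-O4 lay 0.01 Å too short. In that same picture the calculation gives a C6-O4 bond order of 0.41. Over on the aryl side, the saddle point shows a C8-O4 bond order of 1.22. On charge, the substrate has taken up charge at the transition state, and the 4-fluorophenoxide has given up charge at the transition state.

That leaves the breaking bond. The saddle point has a C6-Cl7 bond order of 0.90 in the transition structure. For its length, the reactant has C6-Cl7 of length 1.75 Å in the path's first minimum, and the saddle point has C6-Cl7 measuring 1.78 Å at the transition state. The guess of 2.10 Å for C6-Cl7 came out 0.32 Å too long. The potential approximates ωB97M-V in def2-TZVPD. A correction fitted to DFT on steps of this kind lowered the energy of the saddle point by three tenths of a kcal/mol.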